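Notes to self, four paths from one pair of molecules. All four start from `COc1ccoc1` and `COC(C=O)OC`, and all four join the carbonyl group of the second molecule across the two ring carbons that flank the ring oxygen of the first. Labelled, one version reads `CO[c:6]1[cH:8][cH:7]o[cH:2]1.COC(OC)[CH:5]=[O:1]>>COC(OC)[C@H:5]1[C@@H:7]2O[C@@H:2]([C:6](OC)=[CH:8]2)[O:1]1`. Reading the labels: C2 and C7 are the carbons bonded to the ring oxygen, C6 carries the methoxy group and is bonded to C2 and C8, C5 is the carbonyl carbon carrying the dimethoxymethyl group, and O1 is its oxygen. Whichever way the pair meets, the reacting atoms form a ring of six atoms at the transition state. Whichever way, C5-O1 drops to a single bond, C7-C8 and C2-C6 drop to single bonds, and C6-C8 rises to a double bond. In every product C2 and C7 are the bridgeheads, tied by three bridges: the old ring oxygen, the C6-C8 pair and the C5-O1 pair.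

The fork is where C5 goes. On the two para paths C7-C5 forms and C2-O1 forms, which leaves C2 bearing two oxygens. On the two meta paths C2-C5 forms and C7-O1 forms, which leaves C7 bearing two oxygens and puts C5 on the carbon bonded to C6. Each pair of paths then splits by name, endo or exo, with the dimethoxymethyl group as the reference. The products are `COC1=C[C@H]2O[C@@H]1O[C@H]2C(OC)OC` for endo para, `COC1=C[C@@H]2O[C@H]1O[C@H]2C(OC)OC` for exo para, `COC1=C[C@H]2O[C@@H]1[C@H](C(OC)OC)O2` for exo meta and `COC1=C[C@@H]2O[C@H](C(OC)OC)[C@H]1O2` for endo meta.

One convention for later: bond orders are Wiberg bond orders in the IAO basis, at B3LYP-D3(BJ)/def2-SVP. Open questions, then. Does the choice between C7 and C2 for C5 show in the barrier? Does endo against exo show in it? Inside each transition state, which of the two new bonds has come further?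

Take the paths in turn. The endo para saddle point shows 1.84 Å for C7-C5 and 2.06 Å for C2-O1 at the transition state of the endo para path, and the two forming bonds have made 51% of their change in bond order on average. Its exo para twin has 1.84 Å for C7-C5 and 2.07 Å for C2-O1 at the transition state of the exo para path, and the two forming bonds have made 50% of their change in bond order on average. Over on the meta side, the optimised exo structure has 1.78 Å for C2-C5 and 2.09 Å for C7-O1 at the transition state of the exo meta path, and the two forming bonds have made 53% of their change in bond order on average. The endo meta path comes to 1.82 Å for C2-C5 and 2.11 Å for C7-O1 at the transition state of the endo meta path, and the two forming bonds have made 50% of their change in bond order on average.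

Now the heights. For all energies here, the setting, unless another is named: electronic energy, ωB97M-V/def2-TZVP//B3LYP-D3(BJ)/def2-SVP, the gas phase, with a barrier measured from the separated molecules. Take the two meta paths: the barrier in electronic energy above the separated molecules at ωB97M-V/def2-TZVP//B3LYP-D3(BJ)/def2-SVP in the gas phase of the exo meta path and that of the endo meta path lie 0.6 kcal/mol apart, which counts as about the same. The endo meta path and the exo meta path lie too close to name a winner. Setting all four side by side, in rising order of the barrier in electronic energy above the separated molecules at ωB97M-V/def2-TZVP//B3LYP-D3(BJ)/def2-SVP in the gas phase: the endo meta path, 14.6 kcal/mol, and the exo meta path, 15.2 kcal/mol, about the same; the endo para path, 20.1 kcal/mol, and the exo para path, 20.5 kcal/mol, about the same. Turning to the para side, the barrier in electronic energy above the separated molecules at ωB97M-V/def2-TZVP//B3LYP-D3(BJ)/def2-SVP in the gas phase of the endo para path lies 5.5 kcal/mol above that of the endo meta path. In the same terms, the barrier in electronic energy above the separated molecules at ωB97M-V/def2-TZVP//B3LYP-D3(BJ)/def2-SVP in the gas phase of the exo para path lies 5.9 kcal/mol above that of the endo meta path. Across the four, the calculation shows a range of 5.9 kcal/mol between the lowest and the highest value of the barrier in electronic energy above the separated molecules at ωB97M-V/def2-TZVP//B3LYP-D3(BJ)/def2-SVP in the gas phase in the series.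

Back to the transition states, one question at a time. Where on its path does each one stand? The transition state is central in all four paths. Which new bond has come further on the para paths? C7-C5 is further along than C2-O1 at the transition state of the endo para path, and at the transition state of the exo para path, C2-O1 is less advanced than C7-C5. And on the meta paths? C2-C5 is further along than C7-O1 at the transition state of the exo meta path, and C2-C5 is further along than C7-O1 at the transition state of the endo meta path. Put as one number per path, the para pair shows a synchronicity of 0.74 at the transition state of the endo para path and a synchronicity of 0.74 at the transition state of the exo para path. The meta pair shows a synchronicity of 0.69 at the transition state of the exo meta path and a synchronicity of 0.70 at the transition state of the endo meta path.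

That leaves the product side of each path: in rising order of the reaction energy in electronic energy between the separate, relaxed molecules of the two sides at ωB97M-V/def2-TZVP//B3LYP-D3(BJ)/def2-SVP in the gas phase: the exo meta path, -8.7 kcal/mol, and the endo meta path, -8.4 kcal/mol, and the exo para path, -8.2 kcal/mol, and the endo para path, -7.8 kcal/mol, about the same.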